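`COC(OC)[C@@H:2](C)[C:3](=O)[CH:5]=[N+:1]=[N-:7]`

The bonds to be made and broken, C2-C5, C2-C3 and C5-N1, can be read from the labelled reaction: `COC(OC)[C@@H:2](C)[C:3](=O)[CH:5]=[N+:1]=[N-:7]>>COC(OC)[C@@H:2](C)[CH:5]=[C:3]=O.[N:1]#[N:7]`. As drawn, from left to right, this step is a Wolff rearrangement. The starting material is an open-chain diazo ketone. C3 is the carbonyl carbon, bonded to its oxygen and to C2 on one side and C5 on the other. C5 bears one hydrogen and the diazo group, in which N1 is bonded to C5 and carries a positive formal charge, while the end atom N7 carries a negative one. C2 is a stereocentre with a hydrogen, a methyl group and a dimethoxymethyl group, whose carbon holds two methoxy groups. C2-C3 breaks and C2-C5 forms, with C2 now attached to the former diazo carbon. C5-N1 breaks, and N1 and N7 depart as a separate molecule of dinitrogen, with N1-N7 a triple bond. The other product is a ketene: C3-C5 rises to a double bond, C3 bears only C5 and its oxygen, and C5 bears C2 and its hydrogen. Barriers from the reactant at its lowest located minimum, in electronic energy, in the gas phase, on geometries optimised at B3LYP-D3(BJ)/def2-SVP. From M06-2X/def2-TZVP to ωB97M-V/def2-TZVP this step's barrier goes from 36.8 kcal/mol to 32.8 kcal/mol: by -4.0 kcal/mol. The class's own record, 107 steps computed alike: a median move of -4.0 kcal/mol, eight of ten from -4.3 kcal/mol to -3.7 kcal/mol: this step lies inside that span. An estimate for a next step of the class computed alike: its barrier at M06-2X/def2-TZVP and the class's median on top, 0.3 kcal/mol either way, for the barrier at ωB97M-V/def2-TZVP; eight of ten or more of the counted steps bear that out. Two distances for this step: 4.0 kcal/mol between its barriers at M06-2X/def2-TZVP and at ωB97M-V/def2-TZVP as they stand, 0.0 kcal/mol once the median is added (32.8 kcal/mol): the latter is within the allowance. This step is itself among the 107 steps counted.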